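`CC(C)O[c:7]1[cH:6][cH:3][c:1]([O:11][CH2:8][CH:5]=[CH2:4])[cH:2][cH:10]1`

Let us start with what sits on the board. O11 is bonded on one side to the ring carbon C1 and on the other to the methylene carbon C8, and the allyl chain runs on from C8 through C5 to the terminal carbon C4. C3, next to C1 in the ring, bears a hydrogen. The isopropoxy group stands on C7, across the ring from C1. Here is the step as drawn: `CC(C)O[c:7]1[cH:6][cH:3][c:1]([O:11][CH2:8][CH:5]=[CH2:4])[cH:2][cH:10]1>>CC(C)O[C:7]1=[CH:6][C@H:3]([CH2:4][CH:5]=[CH2:8])[C:1](=[O:11])[CH:2]=[CH:10]1`

Reading the two sides against each other, we see that C3-C4 forms and O11-C8 breaks. C1-O11 rises to a double bond, C8-C5 rises to a double bond, and C5-C4 drops to a single bond.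

As drawn, from left to right, this step is a Claisen-type [3,3]-sigmatropic rearrangement of an allyl vinyl or allyl aryl ether, sulfide or amine.

What should we look for from the structures alone? One would expect a single saddle with no intermediate, so the path should run in one stage. The forecaster reasoned that O11-C8 would stretch at the saddle point while C3-C4 would still be long. Breaking should then lead forming. The forecaster argued that the ring would give up its benzene-type bonding, so the saddle point should be late and product-like in energy. That loss should make the step costly. The forecaster judged that the isopropoxy group on C7 would lower the barrier slightly.

Now we walk the path, and we need our conventions on the board. For all that comes, the level is B3LYP-D3(BJ)/def2-SVP in the gas phase and the energies are given in electronic energy, unless something else is named; a barrier is counted from the minimum at the reactant end of the path. For the changing bonds, by bond order is meant the Wiberg bond order in the IAO basis.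

We put our eye on C3-C4 and O11-C8: 3% into the stretch of the path in which the bonds change, the electronic energy at B3LYP-D3(BJ)/def2-SVP in the gas phase stands at 11.3 kcal/mol above the minimum at the reactant end of the path; C3-C4 is 2.62 Å long (bond order 0.04), O11-C8 is 1.49 Å long (0.88).

Where does the transition state lie? The transition state comes at 53% of the stretch of the path in which the bonds change. The blind forecast that the transition state would be late does not hold: the two forming and breaking bonds have made 54% of their change in bond order at the transition state, on average: by that measure (under 40% early, over 60% late) it is central; where it lies on the way, in per cent of the stretch, is another measure.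

And do O11-C8 and C3-C4 change together or one after the other? O11-C8 reaches half of its change at 38% of the stretch of the path in which the bonds change, and C3-C4 reaches half of its change at 62% of that stretch. As for the sequence, the blind forecast that O11-C8 would change before C3-C4 along the path holds: along the path O11-C8 changes before C3-C4.

At the saddle point, six of the labelled atoms form a ring, and its shape is a chair. The forecast that the path would run in one stage holds: the path runs in one stage.

How high is the saddle? The climb comes out as a 38.1 kcal/mol barrier in electronic energy above the minimum at the reactant end of the path at ωB97M-V/def2-TZVP//B3LYP-D3(BJ)/def2-SVP in the gas phase. Beside it we write a 32.1 kcal/mol barrier in electronic energy above the minimum at the reactant end of the path at B3LYP-D3(BJ)/def2-SVP in the gas phase. The blind forecast of 31.0 kcal/mol for the barrier in electronic energy above the minimum at the reactant end of the path at B3LYP-D3(BJ)/def2-SVP in the gas phase was 1.1 kcal/mol too low, which counts as a hit.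

Back on the path, we return to C3-C4 and O11-C8 once more: 98% into the stretch of the path in which the bonds change, the electronic energy at B3LYP-D3(BJ)/def2-SVP in the gas phase stands at 17.0 kcal/mol above the minimum at the reactant end of the path; C3-C4 is 1.65 Å long (bond order 0.87), O11-C8 is 2.52 Å long (0.04).

The point at 98% of that stretch is not the path's end: its energy stands 7.4 kcal/mol above the minimum at the product end of the path. The step as a whole carries a 9.6 kcal/mol reaction energy in electronic energy between the minima at the two ends of the path at B3LYP-D3(BJ)/def2-SVP in the gas phase.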